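The reactant `CC(C)(C)O[CH:7]1[CH:8]=[CH:6][CH:5]=[CH:3]1` is a five-membered carbon ring with two double bonds. Its one saturated carbon, C7, carries both the tert-butoxy oxygen and the hydrogen H7. The ring neighbours of C7 are C8 and C3, each the end of the four-carbon chain of double bonds that runs C8, C6, C5, C3. In the product `CC(C)(C)O[C:7]1=[CH:8][CH:6]=[CH:5][CH2:3]1` the hydrogen stands on C3. H7-C7 breaks and H7-C3 forms. C7-C8 rises to a double bond, and C8-C6 drops to a single bond. C6-C5 rises to a double bond, and C5-C3 drops to a single bond. The oxygen now stands on a double-bond carbon, and C3 is the new saturated ring carbon.

From the structures one would expect a hydrogen shift in a single motion, with H7 bridging C7 and C3 while the double bonds slide round the ring. The forecaster reasoned that the oxygen lone pair begins to conjugate with the growing double bond at C7, and it reasoned that this should ease the step a little against the bare ring. The forecaster thought that density functional values for such shifts should come out somewhat above that, and it guessed accordingly. For the reaction energy, the forecaster argued that an oxygen on a carbon of the conjugated diene should be better placed than one on a saturated carbon, so it expected a gentle release of energy.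

How high is the climb? A word on conventions: what follows is electronic energy at ωB97M-V/def2-TZVP on geometries from B3LYP-D3(BJ)/def2-SVP in the gas phase wherever nothing else is named, with each barrier counted from the reactant at its lowest located minimum. For the hydrogen shift the calculation finds a 21.7 kcal/mol barrier in electronic energy above the reactant at its lowest located minimum at ωB97M-V/def2-TZVP//B3LYP-D3(BJ)/def2-SVP in the gas phase. On the height of the climb: the blind forecast of 24.0 kcal/mol for the barrier in electronic energy above the reactant at its lowest located minimum at ωB97M-V/def2-TZVP//B3LYP-D3(BJ)/def2-SVP in the gas phase came out 2.3 kcal/mol too high. Across the whole step, reactant to product, there is a -9.2 kcal/mol reaction energy in electronic energy between the separate, relaxed molecules of the two sides at ωB97M-V/def2-TZVP//B3LYP-D3(BJ)/def2-SVP in the gas phase. The blind forecast of -4.0 kcal/mol for the reaction energy in electronic energy between the separate, relaxed molecules of the two sides at ωB97M-V/def2-TZVP//B3LYP-D3(BJ)/def2-SVP in the gas phase came out 5.2 kcal/mol too high.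

That barrier is one of several that can be quoted for this saddle point. A second starting point is the end of the path itself, which yields a 21.7 kcal/mol barrier in electronic energy above the minimum at the reactant end of the path at ωB97M-V/def2-TZVP//B3LYP-D3(BJ)/def2-SVP in the gas phase. Next comes the choice of method: with the saddle point and the minima on both sides kept as optimised at B3LYP-D3(BJ)/def2-SVP, the barrier in electronic energy above the reactant at its lowest located minimum in the gas phase comes to 21.5 kcal/mol at B3LYP-D3(BJ)/def2-SVP, 23.1 kcal/mol at B3LYP/6-31G(d), 22.5 kcal/mol at M06-2X/6-31G(d), 18.4 kcal/mol at PBE0-D3(BJ)/def2-SVP and 21.7 kcal/mol at ωB97M-V/def2-TZVP. Against the method of the geometry, going from B3LYP-D3(BJ)/def2-SVP to B3LYP/6-31G(d)//B3LYP-D3(BJ)/def2-SVP, in electronic energy in the gas phase, raises the barrier, counted from the reactant at its lowest located minimum, by 1.6 kcal/mol. Likewise, going from B3LYP-D3(BJ)/def2-SVP to M06-2X/6-31G(d)//B3LYP-D3(BJ)/def2-SVP, in electronic energy in the gas phase, moves the barrier, counted from the reactant at its lowest located minimum, by 1.0 kcal/mol, which counts as about the same. For the third alternative, going from B3LYP-D3(BJ)/def2-SVP to PBE0-D3(BJ)/def2-SVP//B3LYP-D3(BJ)/def2-SVP, in electronic energy in the gas phase, lowers the barrier, counted from the reactant at its lowest located minimum, by 3.1 kcal/mol. The surroundings remain. For toluene, going from the gas phase to a conductor-like polarizable continuum model of toluene at B3LYP-D3(BJ)/def2-SVP, in electronic energy, moves the barrier, counted from the reactant at its lowest located minimum, by 0.4 kcal/mol, which counts as about the same, and going from the gas phase to the SMD (solvation model based on density) continuum model of toluene at B3LYP-D3(BJ)/def2-SVP, in electronic energy, moves the barrier, counted from the reactant at its lowest located minimum, by 0.8 kcal/mol, which counts as about the same. For acetonitrile, going from the gas phase to a conductor-like polarizable continuum model of acetonitrile at B3LYP-D3(BJ)/def2-SVP, in electronic energy, moves the barrier, counted from the reactant at its lowest located minimum, by 0.7 kcal/mol, which counts as about the same, and going from the gas phase to the SMD (solvation model based on density) continuum model of acetonitrile at B3LYP-D3(BJ)/def2-SVP, in electronic energy, lowers the barrier, counted from the reactant at its lowest located minimum, by 1.3 kcal/mol.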